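`C1[C@H]2N[C@H:3]2[CH2:2][O:1]1`

Three bonds are rearranged in this step: C2-C3 breaks, C2-H2 breaks, and C3-H2 forms. Written out with its labels, the reaction is `C1[C@H]2N[C@H:3]2[CH2:2][O:1]1>>C([C@H]1N[CH2:3]1)[O+:1]=[CH-:2]`.

The starting material `[CH2:2]1[O:1]C[C@H]2N[C@@H:3]12` is a bicycle. A five-membered ring holding the oxygen O1 shares an edge with a three-membered ring holding the nitrogen. C3 belongs to both rings, and C2 is the methylene carbon that sits between C3 and O1. When the link between C2 and C3 is cut, the oxygen ring opens while the small nitrogen ring stays as it was. H2 leaves C2 and ends up on its former neighbour C3. The product `[CH-:2]=[O+:1]C[C@@H]1[CH2:3]N1` therefore carries an open chain on the nitrogen ring, and that chain ends in O1 and C2. As drawn, O1 has a positive formal charge, C2 a negative one, and the single bond C2-O1 rises to a double bond. At the saddle point C2, C3 and H2 make up a three-membered ring of reacting atoms, and O1 stands outside that ring.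

A chemist reading this scheme asks how high the barrier is. A second question comes with it: a barrier always belongs to some level of theory, so how far does the number differ when the same structures are evaluated at other levels? What does the dispersion term do to it?

Some bookkeeping is needed before any energy appears: the level is B3LYP-D3(BJ)/def2-SVP in the gas phase and the energies are given in electronic energy, unless something else is named; a barrier is counted from the minimum at the reactant end of the path. The saddle point and the minima on both sides of it were optimised there, and every other level is a single point on those structures.

Now the shifts, starting with the dispersion term. The calculation finds that at B3LYP-D3(BJ)/def2-SVP, in electronic energy, the D3(BJ) dispersion term moves the barrier, counted from the minimum at the reactant end of the path, by 0.4 kcal/mol, which counts as about the same. Next come the two levels with another functional and another basis set. In electronic energy in the gas phase, the change from B3LYP-D3(BJ)/def2-SVP to M06-2X/def2-TZVP//B3LYP-D3(BJ)/def2-SVP raises the barrier, counted from the minimum at the reactant end of the path, by 3.2 kcal/mol. For the remaining level, in electronic energy in the gas phase, the change from B3LYP-D3(BJ)/def2-SVP to ωB97M-V/def2-TZVP//B3LYP-D3(BJ)/def2-SVP raises the barrier, counted from the minimum at the reactant end of the path, by 2.7 kcal/mol.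

With the shifts told, the barriers themselves can be set side by side in the same order of levels: keeping the structures of the saddle point and of the minima on both sides as B3LYP-D3(BJ)/def2-SVP gave them, the barrier in electronic energy above the minimum at the reactant end of the path in the gas phase is 84.3 kcal/mol at B3LYP-D3(BJ)/def2-SVP, 84.7 kcal/mol at B3LYP/def2-SVP, 87.5 kcal/mol at M06-2X/def2-TZVP and 87.0 kcal/mol at ωB97M-V/def2-TZVP.

What does the ring opening cost between the two end points of the path? At the geometry's own level the computed answer is a 70.5 kcal/mol reaction energy in electronic energy between the minima at the two ends of the path at B3LYP-D3(BJ)/def2-SVP in the gas phase. Leaving out the dispersion term yields a 70.1 kcal/mol reaction energy in electronic energy between the minima at the two ends of the path at B3LYP/def2-SVP//B3LYP-D3(BJ)/def2-SVP in the gas phase. The third level in the row returns a 70.6 kcal/mol reaction energy in electronic energy between the minima at the two ends of the path at M06-2X/def2-TZVP//B3LYP-D3(BJ)/def2-SVP in the gas phase. The fourth level comes out with a 69.8 kcal/mol reaction energy in electronic energy between the minima at the two ends of the path at ωB97M-V/def2-TZVP//B3LYP-D3(BJ)/def2-SVP in the gas phase.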